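What sits on the atoms that react? The reactant is `Clc1ccccc1-[n:9]1[n:3][n:4][c:6](-c2ccccc2)[n:2]1`. Its ring has five atoms, four nitrogens and one carbon. N9 carries a chlorophenyl group, with the chlorine on the ring carbon next to the one bonded to N9. C6 carries an unsubstituted phenyl group. N2, N3 and N4 carry no substituent. N9 is bonded to N2 and N3, and C6 is bonded to N2 and N4, so N2 stands between the two substituted atoms. N3 and N4 are bonded to each other, and this pair makes up the second path around the ring from N9 to C6.

What does the step do to this ring? The step as drawn is `Clc1ccccc1-[n:9]1[n:3][n:4][c:6](-c2ccccc2)[n:2]1>>Clc1ccccc1[N-:9][N+:2]#[C:6]c1ccccc1.[N:3]#[N:4]`. Two ring bonds break in the same step, C6-N4 and N9-N3. The pair N3 and N4 leaves as dinitrogen, and one molecule becomes two. The atoms N9, N2 and C6 stay joined as an open chain, and no atom finds a new partner. Each substituent stays where it was: the chlorophenyl group on N9, the phenyl group on C6.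

What do the product structures show at the bonds that remain? In `Clc1ccccc1[N-:9][N+:2]#[C:6]c1ccccc1`, C6-N2 is drawn as a triple bond, N9 bears a formal negative charge and N2 a formal positive charge, so this product is a nitrile imine. In `[N:3]#[N:4]`, N3-N4 is drawn as a triple bond. The drawn products therefore hold a charge pair on the chain and a neutral diatomic molecule beside it.

How high is the barrier to this ring opening, and how far does the number differ from one setting to another?

Energies are electronic, at B3LYP-D3(BJ)/def2-SVP; the barrier is counted from the minimum at the reactant end of the path; each number in a solvent rests on single points at the gas-phase geometries and is set against the gas phase; 0.5 kcal/mol or less counts as about the same. The calculation finds a barrier of 34.4 kcal/mol in the gas phase for this ring opening.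

The conductor-like model raises the barrier by 2.8 kcal/mol in acetonitrile and raises it by 1.5 kcal/mol in toluene. SMD raises the barrier by 3.7 kcal/mol in acetonitrile and raises it by 2.2 kcal/mol in toluene. For acetonitrile SMD leaves the barrier 0.9 kcal/mol above the conductor-like model's, the larger of the two gaps between the models.

What happens to the charges on the way to the saddle point? By charge is meant the IAO charge. The labelled atoms are the ring atoms N2, N3, N4, N9 and C6 as drawn, and the bonds that change at them are C6-N4 and N9-N3, which break, and C6-N2 and N3-N4, which are drawn as triple bonds in the products. At the transition state the labelled atoms bear 0.50 e less charge, signs aside, than at the reactant end of the path. Take 100 steps computed alike whose labelled atoms bear over 0.10 e less charge, signs aside, at the transition state: acetonitrile in the conductor-like model lowers the barrier in 31 of them, leaves it about the same in 35 and raises it in 34; this step is among the 34 with the higher barrier; in SMD acetonitrile raises this step's barrier.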